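Student: What happens in `COc1cccc(/[N:3]=[CH:5]/[O:4][c:2]2ccccc2)c1>>COc1cccc([N:3]([CH:5]=[O:4])[c:2]2ccccc2)c1`, and how high is its barrier?

Tutor: Start with the left-hand structure and walk along its reacting atoms. C2 is a carbon of a phenyl ring that bears no other substituent, and it is bonded to O4. O4 has one further neighbour, C5, a carbon that carries a single hydrogen and no other group. C5 is joined by a double bond to N3. N3 carries the second aryl ring, which has a methoxy group at the meta position. So the left-hand structure has two aryl rings at opposite ends of a short chain: the phenyl ring on oxygen, the methoxyphenyl ring on nitrogen.

Now look at the right-hand structure. N3 has three neighbours: the methoxyphenyl ring, the phenyl ring through C2, and C5. O4 has one neighbour, C5, which still keeps its hydrogen. The right-hand structure is therefore a formamide with two aryl groups on its nitrogen. Both rings keep their atoms and substituents, and the methoxyphenyl ring stays on N3 throughout.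

Compare the two drawings bond by bond. C2-N3 forms and C2-O4 breaks in the same step. O4-C5 rises to a double bond, and C5-N3 drops to a single bond. O4 and N3 are both bonded to C5, so the phenyl ring passes between two atoms that share a neighbour. The height of the barrier for this step is a question for the calculation.

No structure was relaxed in a solvent: each number there rests on single points at the gas-phase geometries and is set against the gas phase; energies are electronic, at B3LYP-D3(BJ)/def2-SVP, the barrier counted from the minimum at the reactant end of the path; 0.5 kcal/mol or less counts as about the same. For the passage of the phenyl ring from oxygen to nitrogen, the calculation finds a barrier of 43.9 kcal/mol in the gas phase. In acetonitrile the conductor-like model lowers the barrier by 1.4 kcal/mol and SMD lowers it by 1.6 kcal/mol. In toluene the conductor-like model lowers the barrier by 0.7 kcal/mol and SMD lowers it by 0.9 kcal/mol. Of the two solvents in the conductor-like model, acetonitrile gives the lower barrier, by 0.7 kcal/mol. The charges are IAO charges. The labelled atoms are C2, the phenyl ring carbon; O4, the oxygen; C5, the carbon with the hydrogen; and N3, the nitrogen that bears the methoxyphenyl ring; at them C2-N3 forms, C2-O4 breaks, O4-C5 rises to a double bond and C5-N3 drops to a single bond. The labelled atoms bear about as much charge, whatever its sign, at the transition state as at the reactant end of the path. In every 100 steps computed alike whose labelled atoms bear about as much charge, signs aside, at the transition state, acetonitrile in the conductor-like model lowers the barrier in 46, raises it in 18 and leaves it about the same in 36: this step belongs to the 46 with the lower barrier; in SMD acetonitrile lowers this step's barrier.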